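`N#Cc1cccc([C:3]2=[CH:1][CH2:6][O:5][S@:4](=O)[CH2:2]2)c1>>N#Cc1cccc([C:3]([CH:1]=[CH2:6])=[CH2:2])c1.O=[S:4]=[O:5]`

`O=[S@@:4]1[CH2:2][CH:3]=[CH:1][CH2:6][O:5]1>>O=[S:4]=[O:5].[CH2:2]=[CH:3][CH:1]=[CH2:6]`

The two reactions shown share their class: either one, taken from left to right as drawn, is a retro-hetero-Diels-Alder loss of sulfur dioxide from a sultine to a diene.

One change separates the two structures: the 3-cyanophenyl member carries a 3-cyanophenyl group on C3, and the hydrogen member carries a hydrogen atom there. Left-hand side of each reaction: a single sultine, a six-membered ring that runs C3, C1, C6, O5, S4, C2, with a double bond between C3 and C1 and a second oxygen on S4 outside the ring. Right-hand side: two molecules, sulfur dioxide and an open-chain diene whose carbon chain runs C2, C3, C1, C6.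

Same bond changes in both members. C2-S4 and C6-O5 break, and the ring is gone. C2-C3 rises to a double bond, and C1-C6 rises to a double bond. O5-S4 rises to a double bond in sulfur dioxide. C3-C1 drops to a single bond.

Where the changed group sits: on the left it stands directly on C3, an atom whose own bonds change, and C3 is next to C2, the carbon that holds the bond to S4. On the right it stands on that same C3, now an inner carbon of the diene, bonded to C2 and C1. The cyano group lies further off, on the phenyl ring. Sulfur dioxide carries no part of the changed group.

Which member has the lower, that is the more negative, reaction energy is said only for differences above 1.0 kcal/mol; right-hand side less left-hand side, taken between the separate, relaxed molecules of the two sides: that is either member's reaction energy; only the medium changes; the reaction energies stay electronic and at B3LYP-D3(BJ)/def2-SVP; the four numbers rest on the structures optimised in the gas phase.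

In the gas phase the reaction energy of the 3-cyanophenyl member is 16.0 kcal/mol and that of the hydrogen member 14.4 kcal/mol: the hydrogen member is lower in reaction energy by 1.6 kcal/mol.

In a conductor-like polarizable continuum model of acetonitrile, 17.5 kcal/mol is computed as the reaction energy of the 3-cyanophenyl member, 15.5 kcal/mol as that of the hydrogen member; the hydrogen member's reaction energy is the lower of the two, by 2.0 kcal/mol.

The hydrogen member's reaction energy less the 3-cyanophenyl member's equals the energy of an exchange on paper, in which the hydrogen member's reaction runs forwards and the 3-cyanophenyl member's backwards.

From the gas phase to the conductor-like model of acetonitrile, +1.5 kcal/mol is the shift of the 3-cyanophenyl member's reaction energy and +1.1 kcal/mol that of the hydrogen member's; the difference was -1.6 kcal/mol and becomes -2.0 kcal/mol: a change of 0.4 kcal/mol.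

The count for this class covers 306 pairs built from 266 reactions: signs aside, the median is 0.6 kcal/mol for a reaction energy's shift and 0.3 kcal/mol for a difference's change, and 0.7 kcal/mol bounds the change in eight pairs out of ten; a lower member can be named in the gas phase in 159 pairs: in the conductor-like model of acetonitrile the same member is lower in 140, the other in none, and the call is too close in 19; the pairs counted for the class include this pair.

If a further pair from the class is to be judged, carry the difference in the gas phase over unchanged; eight times out of ten the difference in the conductor-like model of acetonitrile lies within 0.7 kcal/mol of that; the lower member stays the lower in 140 of 159 pairs that can be ranked; for a single reaction energy the median shift is 0.6 kcal/mol: at least twice a difference's 0.3 kcal/mol; the 0.7 kcal/mol reflects how the differences scatter, not how accurate the continuum model is.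

This pair's own difference changes by 0.4 kcal/mol between the two settings, within the rule's 0.7 kcal/mol; and the hydrogen member keeps the lower reaction energy from the gas phase to the conductor-like model of acetonitrile.

How often such an estimate holds was counted on some computed cases of the class; for further cases it may hold less often.

A basis as small as def2-SVP describes oxidised sulfur poorly. The gas-phase reaction energies are better taken from ωB97M-V/def2-TZVP, which on the same geometries gives +9.7 kcal/mol for the 3-cyanophenyl member and +8.8 kcal/mol for the hydrogen member.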